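`C1C[C:9](=[O+:8][BH3-:5])C1`

The reactant holds a four-membered carbon ring. One ring carbon, C9, has two methylene neighbours in the ring and a double bond to O8. O8 carries a formal positive charge and a bond to B5. B5 carries a formal negative charge and three hydrogens, among them H5. The step is drawn as `C1C[C:9](=[O+:8][BH3-:5])C1>>C1C[CH:9]([O:8][BH2:5])C1`. The step drawn here, read from left to right, is a hydride shift from boron to carbon in the Lewis adduct of a borane and a carbonyl compound. H5-C9 forms, B5-H5 breaks, and C9-O8 drops to a single bond.

From these structures the forecaster expected a facile step. The forecaster reasoned that coordination at oxygen would already place the hydride close to C9, and that the positive charge on the bound oxygen would activate this carbon. It reasoned that the ring would make C9 unusually electrophilic, and that a tetrahedral carbon would suit the small ring angle. For the overall change, the forecaster reasoned that a carbon-hydrogen bond and a strong boron-oxygen sigma bond would replace a boron-hydrogen bond and a carbon-oxygen pi bond. The loss of charge separation should add a further gain, and the step should be downhill.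

For what follows, energies are given in electronic energy at ωB97M-V/def2-TZVP//B3LYP-D3(BJ)/def2-SVP in the gas phase, unless something else is named, and a barrier is counted from the reactant at its lowest located minimum. The calculation finds a barrier in electronic energy above the reactant at its lowest located minimum at ωB97M-V/def2-TZVP//B3LYP-D3(BJ)/def2-SVP in the gas phase that comes to 13.7 kcal/mol. The blind forecast of 9.0 kcal/mol for the barrier in electronic energy above the reactant at its lowest located minimum at ωB97M-V/def2-TZVP//B3LYP-D3(BJ)/def2-SVP in the gas phase lies 4.7 kcal/mol under the calculated value.

Zero-point vibration enters next, with a barrier in electronic energy with zero-point energy above the reactant at its lowest located minimum at ωB97M-V/def2-TZVP//B3LYP-D3(BJ)/def2-SVP in the gas phase that comes to 12.8 kcal/mol. The move to enthalpy brings a barrier in enthalpy above the reactant at its lowest located minimum at ωB97M-V/def2-TZVP//B3LYP-D3(BJ)/def2-SVP in the gas phase that comes to 12.5 kcal/mol. The free energy of activation is the difference in Gibbs free energy between the saddle point and the reactant, the quantity that enters the rate of the step. The harmonic treatment yields a barrier in free energy (harmonic, 1 atm) above the reactant at its lowest located minimum at ωB97M-V/def2-TZVP//B3LYP-D3(BJ)/def2-SVP in the gas phase that comes to 13.0 kcal/mol. A separate treatment of the low modes gives a barrier in free energy (low modes after Grimme, 1 atm) above the reactant at its lowest located minimum at ωB97M-V/def2-TZVP//B3LYP-D3(BJ)/def2-SVP in the gas phase that comes to 13.1 kcal/mol. The change of standard state appears in a barrier in free energy (harmonic, 1 M) above the reactant at its lowest located minimum at ωB97M-V/def2-TZVP//B3LYP-D3(BJ)/def2-SVP in the gas phase that comes to 13.0 kcal/mol. With the low modes treated separately, the same change appears in a barrier in free energy (low modes after Grimme, 1 M) above the reactant at its lowest located minimum at ωB97M-V/def2-TZVP//B3LYP-D3(BJ)/def2-SVP in the gas phase that comes to 13.1 kcal/mol.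

The path shows a reaction energy of -33.4 kcal/mol in electronic energy between the minima at the two ends of the path at B3LYP-D3(BJ)/def2-SVP in the gas phase. The step has a reaction energy of -33.8 kcal/mol in electronic energy between the minima at the two ends of the path at ωB97M-V/def2-TZVP//B3LYP-D3(BJ)/def2-SVP in the gas phase. The calculation yields a reaction energy of -33.8 kcal/mol in electronic energy between the separate, relaxed molecules of the two sides at ωB97M-V/def2-TZVP//B3LYP-D3(BJ)/def2-SVP in the gas phase. The blind forecast of -35.0 kcal/mol for the reaction energy in electronic energy between the separate, relaxed molecules of the two sides at ωB97M-V/def2-TZVP//B3LYP-D3(BJ)/def2-SVP in the gas phase lies 1.2 kcal/mol under the calculated value and counts as a hit.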